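Groups at the reacting atoms, as drawn in `[CH2:2]=[N+:7]=[N-:6].COC(=O)[C:3]#[C:4]C(F)(F)F>>COC(=O)[C:3]1=[C:4](C(F)(F)F)[N:6]=[N:7][CH2:2]1`: C3 carries the methyl ester group, C4 carries the trifluoromethyl group, and a triple bond joins C3 to C4. The step drawn here, read from left to right, is a 1,3-dipolar cycloaddition of a diazo compound to an alkyne. Note to self on the partners: the diazo compound here is diazomethane, a chain of three heavy atoms. C2 is the methylene end, with two hydrogens on it; N7 stands in the middle with the formal plus charge; N6 is the terminal nitrogen with the formal minus charge. The regiochemistry is the part to keep straight. C2-C3 forms, joining the methylene carbon to the ester-bearing alkyne carbon, and N6-C4 forms, joining the terminal nitrogen to the carbon with the trifluoromethyl group. C3-C4 drops to a double bond and C2-N7 drops to a single bond. Both formal charges are gone in the product, a neutral ring of five atoms: C2, C3, C4, N6, N7. The structures are the gas-phase ones throughout, and a solvent model is laid on them in single-point calculations; each barrier stands above the separated molecules; the level is B3LYP-D3(BJ)/def2-SVP throughout, and the kind of energy is electronic. For this step the calculation gives a barrier of 5.5 kcal/mol in the gas phase and of 4.8 kcal/mol in a conductor-like polarizable continuum model of toluene, a shift of -0.7 kcal/mol with the change of medium. In the class as counted, 739 steps, the median shift of the barrier is +1.0 kcal/mol; eight of ten lie between +0.1 kcal/mol and +1.7 kcal/mol; this step is one of the counted; it lies below that span. Should a further step of the class come up, the barrier in the conductor-like model of toluene is estimated as the one in the gas phase plus 1.0 kcal/mol; the margin that goes with the estimate is 0.9 kcal/mol, the farthest that the span runs from its median; that margin is on the change of medium alone; the margin of this class is larger than half of its median shift (0.9 kcal/mol against 1.0 kcal/mol): in eight of ten counted steps the barrier shifts the same way, by +0.1 kcal/mol at one end and +1.7 kcal/mol at the other, so the class gives the direction and not the size. Carried out on this step, the rule gives 5.5 kcal/mol plus 1.0 kcal/mol, that is 6.5 kcal/mol; computed in the conductor-like model of toluene, the barrier is 4.8 kcal/mol, so that 1.7 kcal/mol lies between the two, outside the margin; with nothing added the gap would be 0.7 kcal/mol: on this step the rule does worse than leaving the barrier as it is.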